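`C[O:4][C:1][CH2:8]c1ncco1`

I look at what is drawn. C1 carries the methoxy group through O4, is bonded to C8, and has no hydrogen of its own. C8 is the neighbour. It holds two hydrogens, one of them H8, and a five-membered ring with one nitrogen and one oxygen. That ring is attached through its carbon between those two heteroatoms. Now the step in full: `C[O:4][C:1][CH2:8]c1ncco1>>C[O:4]/[CH:1]=[CH:8]/c1ncco1`.

As drawn, from left to right, this step is a 1,2-shift of hydrogen in a singlet carbene.

I read off the changes. H8-C1 forms. H8-C8 breaks. C8-C1 rises to a double bond. The ring keeps all its drawn bonds, and I leave it there.

The saddle point and the minima on both sides were optimised at B3LYP-D3(BJ)/def2-SVP. I keep those geometries. Every other level is a single point on them. Two questions are open for me. What does each other level do to the barrier? And how high is the barrier at each level? A third one waits behind them: what is the reaction energy at each level?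

What follows is electronic energy at B3LYP-D3(BJ)/def2-SVP in the gas phase wherever nothing else is named, with each barrier counted from the reactant at its lowest located minimum.

I take the shifts in turn, one functional after another, one basis set after another.

Going from B3LYP-D3(BJ)/def2-SVP to M06-2X/6-311+G(d,p)//B3LYP-D3(BJ)/def2-SVP, in electronic energy in the gas phase, raises the barrier, counted from the reactant at its lowest located minimum, by 2.0 kcal/mol.

Now the same functional with the other basis set. Going from B3LYP-D3(BJ)/def2-SVP to M06-2X/def2-TZVP//B3LYP-D3(BJ)/def2-SVP, in electronic energy in the gas phase, raises the barrier, counted from the reactant at its lowest located minimum, by 1.4 kcal/mol.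

Now another functional. Going from B3LYP-D3(BJ)/def2-SVP to PBE0-D3(BJ)/def2-TZVP//B3LYP-D3(BJ)/def2-SVP, in electronic energy in the gas phase, moves the barrier, counted from the reactant at its lowest located minimum, by 0.6 kcal/mol, which counts as about the same.

One level remains. Going from B3LYP-D3(BJ)/def2-SVP to ωB97M-V/def2-TZVP//B3LYP-D3(BJ)/def2-SVP, in electronic energy in the gas phase, raises the barrier, counted from the reactant at its lowest located minimum, by 2.5 kcal/mol.

I have the shifts. Now I want the barriers themselves, in the same order of levels.

The barrier in electronic energy above the reactant at its lowest located minimum in the gas phase, always with the saddle point and the minima on both sides as optimised at B3LYP-D3(BJ)/def2-SVP, comes to 20.5 kcal/mol at B3LYP-D3(BJ)/def2-SVP, 22.5 kcal/mol at M06-2X/6-311+G(d,p), 21.9 kcal/mol at M06-2X/def2-TZVP, 19.9 kcal/mol at PBE0-D3(BJ)/def2-TZVP and 23.0 kcal/mol at ωB97M-V/def2-TZVP.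

The reaction energies remain, for the same two structures, and I go through them in the same order.

The step comes out with a -58.0 kcal/mol reaction energy in electronic energy between the separate, relaxed molecules of the two sides at B3LYP-D3(BJ)/def2-SVP in the gas phase. Next comes a -54.4 kcal/mol reaction energy in electronic energy between the separate, relaxed molecules of the two sides at M06-2X/6-311+G(d,p)//B3LYP-D3(BJ)/def2-SVP in the gas phase. Then I note a -55.0 kcal/mol reaction energy in electronic energy between the separate, relaxed molecules of the two sides at M06-2X/def2-TZVP//B3LYP-D3(BJ)/def2-SVP in the gas phase. After that stands a -56.5 kcal/mol reaction energy in electronic energy between the separate, relaxed molecules of the two sides at PBE0-D3(BJ)/def2-TZVP//B3LYP-D3(BJ)/def2-SVP in the gas phase. The last entry is a -52.0 kcal/mol reaction energy in electronic energy between the separate, relaxed molecules of the two sides at ωB97M-V/def2-TZVP//B3LYP-D3(BJ)/def2-SVP in the gas phase.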